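`C/[N:3]=[CH:4]/[CH:1]=[N+:7]=[N-:2]>>C[n:3]1[cH:4][cH:1][n:7][n:2]1`

`C/[N:3]=[CH:4]/[C:1](C1CCC1)=[N+:7]=[N-:2]>>C[n:3]1[cH:4][c:1](C2CCC2)[n:7][n:2]1`

Each of the two reactions drawn here, read from left to right, is a ring closure of an alpha-diazoimine to a 1,2,3-triazole.

One thing changes between the two structures: the hydrogen on C1 of the hydrogen member is a cyclobutyl group, a four-membered carbon ring, in the cyclobutyl member. Everything else is drawn alike. In each starting molecule the diazoimine unit is an open chain. A methyl group sits on the imine nitrogen N3, N3 is double-bonded to C4, which carries one hydrogen, and C4 is joined by a single bond to the diazo carbon C1. C1 is double-bonded to N7, which has the formal plus charge, and N7 is double-bonded to the end nitrogen N2, which has the formal minus charge. In both members N3-N2 forms and closes the ring, and no bond breaks. In the same step N3-C4 and C1-N7 drop to single bonds and C4-C1 rises to a double bond. The changed group stands on C1, which takes no new partner; C1 lies two bonds from N3 through C4 and two bonds from N2 through N7. Each product is a neutral triazole, a five-membered ring of three nitrogens and two carbons. The methyl group stays on N3, and the cyclobutyl group of the cyclobutyl member stays on C1.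

Gaps of 1.0 kcal/mol or less are left uncalled; each structure is the one optimised in the gas phase, with the solvent model added by a single-point calculation; the zero of both barriers is the reactant at its lowest located minimum; all barriers here are electronic energies from one level, B3LYP-D3(BJ)/def2-SVP.

In the gas phase the barrier is 7.9 kcal/mol for the hydrogen member and 9.7 kcal/mol for the cyclobutyl member, a gap of 1.8 kcal/mol with the hydrogen member as the lower.

In a conductor-like polarizable continuum model of toluene one finds a barrier of 8.2 kcal/mol for the hydrogen member and of 9.4 kcal/mol for the cyclobutyl member: the two lie 1.2 kcal/mol apart, and the hydrogen member has the lower barrier.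

From the gas phase to the conductor-like model of toluene the hydrogen member's barrier moves by +0.3 kcal/mol and the cyclobutyl member's by -0.3 kcal/mol; the gap, the cyclobutyl member's barrier less the hydrogen member's, goes from +1.8 kcal/mol to +1.2 kcal/mol: a move of 0.6 kcal/mol.

Among 31 counted pairs that 31 reactions of the class form, 0.3 kcal/mol is the median size of a barrier's move and 0.3 kcal/mol that of a gap's; eight of ten gaps move by 0.5 kcal/mol or less; 18 of the pairs have a gap that is called in the gas phase: in the conductor-like model of toluene the order is kept in 17 of these, turned round in none and too close to call in 1; this pair is among those counted.

For a further pair of this class, carry the gap over from the gas phase to the conductor-like model of toluene unchanged and allow 0.5 kcal/mol, which covers eight cases of ten; the barriers themselves move no further in this class: 0.3 kcal/mol in the median against 0.3 kcal/mol; what is counted is what the change of medium does to a pair's gap, not the error of the continuum model.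

For this pair the gap's move is 0.6 kcal/mol: beyond the 0.5 kcal/mol that covers eight cases of ten; and the order stands: the lower barrier is the hydrogen member's in the gas phase and in the conductor-like model of toluene.

How often such an estimate holds was counted on some computed cases of the class; for further cases it may hold less often.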